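As drawn: `c1ccc([N+:6](=[CH2:8])[O-:7])cc1.CS[C:4]#[C:1]C>>CS[C:4]1=[C:1](C)[O:7][N:6](c2ccccc2)[CH2:8]1`. The nitrone `[CH2:8]=[N+:6]([O-:7])c1ccccc1` brings a methylene end at C8 and an oxygen at O7, with a phenyl group on N6 between them. The alkyne in this reaction is `C[C:1]#[C:4]SC`. Its partner in the other member is `C[C:1]#[C:4]COC`. Both alkynes carry a methyl group on C1. The one change is the group on C4, an atom that gains a bond: sulfur sits directly on C4 in the methylthio member, while the methoxymethyl member has a methylene between its oxygen and C4. Two bonds form, C8-C4 and O7-C1, while C8-N6 drops to a single bond and C1-C4 drops from a triple to a double bond. The product is a five-membered ring, `CSC1=C(C)ON(c2ccccc2)C1`.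

Now a blind forecast from these structures. The forecaster reasoned that the methoxymethyl group would behave like a plain alkyl group because the methylene insulates its oxygen. The forecaster expected the sulfur lone pair to raise the occupied orbital of the alkyne. Vacant orbitals on sulfur should pull the unoccupied one down. Both shifts should narrow the frontier gap to the nitrone. The forecaster also reasoned that bending the alkyne would cost less energy with sulfur on C4. It concluded that the methylthio member would have the lower barrier. The forecaster also guessed a size for the gap.

What follows is electronic energy at ωB97M-V/def2-TZVP on geometries from B3LYP-D3(BJ)/def2-SVP in the gas phase, with each barrier counted from the separated molecules, wherever nothing else is named. The blind forecast that the methylthio member would have the lower barrier holds: the barrier in electronic energy above the separated molecules at ωB97M-V/def2-TZVP//B3LYP-D3(BJ)/def2-SVP in the gas phase for the methylthio member, 8.3 kcal/mol, is lower than that for the methoxymethyl member, 9.6 kcal/mol. On the size of the gap, the blind forecast of 2.0 kcal/mol for the gap by which the methylthio member would lie below the other, both barriers taken in electronic energy above the separated molecules at ωB97M-V/def2-TZVP//B3LYP-D3(BJ)/def2-SVP in the gas phase, came out 0.7 kcal/mol too large, which counts as a hit. Going from one member to the other, the barrier in electronic energy above the separated molecules at ωB97M-V/def2-TZVP//B3LYP-D3(BJ)/def2-SVP in the gas phase of the methylthio member lies 1.3 kcal/mol below that of the methoxymethyl member.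

Next, the two transition states. C8-C4 is the new bond that closes on the changed atom. In the calculation, C8-C4 at the transition state of the methoxymethyl member, 2.20 Å, is shorter than that bond at the transition state of the methylthio member, 2.24 Å. The other new bond, O7-C1, closes on the atom with the methyl group in both members. In the optimised structures, O7-C1 at the transition state of the methylthio member, 2.18 Å, is shorter than that bond at the transition state of the methoxymethyl member, 2.22 Å.

Then, how far the bonds have come. Bond orders are Wiberg bond orders in the IAO basis, at B3LYP-D3(BJ)/def2-SVP. The two members are about the same in the mean share of their change in bond order that the two forming bonds have made and the synchronicity, all at the transition state. As for the place on the path, the transition state is early in both members.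

Now the end of the step, the ring itself: the reaction energy in electronic energy between the separate, relaxed molecules of the two sides at ωB97M-V/def2-TZVP//B3LYP-D3(BJ)/def2-SVP in the gas phase for the methoxymethyl member, -55.7 kcal/mol, and that for the methylthio member, -55.3 kcal/mol, are about the same.

Last comes a second reckoning of the two barriers, where the barrier in electronic energy above the separated molecules at B3LYP-D3(BJ)/def2-SVP in the gas phase for the methylthio member, 3.5 kcal/mol, is lower than that for the methoxymethyl member, 4.6 kcal/mol.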